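`CO[C:5]1=[C:6](C)[C@H:7]2[C:1](=O)[O:8][C@:2]1(C(F)(F)F)[CH:3]=[CH:4]2>>O=[C:1]=[O:8].CO[c:5]1[c:2](C(F)(F)F)[cH:3][cH:4][cH:7][c:6]1C`

`CO[C:5]1=[C:6](C)[C@@H:7]2[CH:4]=[CH:3][C@@:2]1(C)[O:8][C:1]2=O>>CO[c:5]1[c:2](C)[cH:3][cH:4][cH:7][c:6]1C.O=[C:1]=[O:8]`

Taken from left to right as drawn, the one reaction is a retro-Diels-Alder loss of carbon dioxide from the bicyclic adduct of a 2-pyrone and an alkyne and so is the other.

The trifluoromethyl member and the methyl member share one skeleton on the left-hand side: a single bicyclic molecule whose bridgehead atoms C2 and C7 are linked by three two-atom bridges. One bridge is the doubly bonded pair C3 and C4, one the doubly bonded pair C5 and C6, with a methoxy group on C5 and a methyl group on C6, and one the lactone link of O8 and C1, with a carbonyl oxygen on C1. The right-hand side holds two molecules: carbon dioxide, made up of C1, O8 and the carbonyl oxygen, and a benzene ring of C2, C3, C4, C7, C6 and C5. Two bonds break, C7-C1 and C2-O8, and no pair of atoms is newly joined. O8-C1 rises to a double bond. Within the ring, C7-C4, C7-C6, C3-C2 and C2-C5 gain double-bond character, and C4-C3 and C6-C5 become bonds of the benzene ring. The one changed group stands on C2: trifluoromethyl in the one member, methyl in the other. On the left-hand side it sits on a bridgehead, directly on an atom whose bond to O8 breaks. On the right-hand side it sits on the same atom, now a ring carbon next to C5, which carries the methoxy group.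

Only the medium changes; the reaction energies stay electronic and at B3LYP-D3(BJ)/def2-SVP; the same structures, those optimised in the gas phase, are used in both media; either member's reaction energy is a difference between the separate, relaxed molecules of the two sides: right-hand side less left-hand side; lower means more negative or less positive, and a lower member is named only where the two differ by more than 1.0 kcal/mol.

In the gas phase the trifluoromethyl member shows a reaction energy of -49.5 kcal/mol, the methyl member one of -45.4 kcal/mol; the two differ by 4.1 kcal/mol, with the trifluoromethyl member the lower.

The trifluoromethyl member has a reaction energy of -47.0 kcal/mol in a conductor-like polarizable continuum model of acetonitrile, the methyl member one of -42.4 kcal/mol; the two differ by 4.6 kcal/mol, with the trifluoromethyl member the lower.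

On paper, the methyl member's reaction forwards and the trifluoromethyl member's backwards add up to an exchange, whose energy is the methyl member's reaction energy less the trifluoromethyl member's.

As the medium changes, the trifluoromethyl member's reaction energy shifts by +2.5 kcal/mol, the methyl member's by +3.0 kcal/mol; the difference reads +4.1 kcal/mol in the gas phase and +4.6 kcal/mol in the conductor-like model of acetonitrile and so changes by 0.5 kcal/mol.

From 245 reactions of this class 326 pairs were formed and counted: a pair's difference changes by a median of 0.3 kcal/mol, against 3.1 kcal/mol for a reaction energy alone, both as sizes; in eight pairs out of ten the change is 0.5 kcal/mol or less; of 247 pairs with a lower member in the gas phase, that member is still the lower in the conductor-like model of acetonitrile in 234, the other one in none, and the call is too close in 13; that count includes this pair.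

For one more pair from the class, the difference in the gas phase serves as the estimate in the conductor-like model of acetonitrile, to within 0.5 kcal/mol eight times out of ten; the lower member stays the lower in 234 of 247 pairs that can be ranked; one reaction energy alone shifts by 3.1 kcal/mol in the median, at least double the 0.3 kcal/mol of a difference; the 0.5 kcal/mol reflects how the differences scatter, not how accurate the continuum model is.

Carried over unchanged, this pair's difference would be off by 0.5 kcal/mol, within the 0.5 kcal/mol allowed; the ranking is the same both times: the trifluoromethyl member lies lower in the gas phase and in the conductor-like model of acetonitrile.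

How often such an estimate holds was counted on some computed cases of the class; for further cases it may hold less often.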